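Look at the drawing that comes next: how high is the barrier in front of this step?

Here is the reaction, with labels on the reacting atoms: `CN(C)c1c2ncn(c2nc(C(F)(F)F)n1)Cc1[c:1]c(c(Cl)cc1)N(C=O)C[CH:6]=[CH2:2]>>C1N(C=O)c2c(Cl)ccc([c:1]2[C@H:6]1[CH2:2])Cn1cnc2c1nc(C(F)(F)F)nc2N(C)C`. The step is an attack of an aryl radical on an allyl group that makes a five-membered ring.

Begin with what you can read off the structures. Which atom do you look at on the left? It is C1, a carbon of the chlorinated benzene ring that carries no hydrogen and shows an open valence. What are its neighbours? On one side stands the ring carbon that bears the nitrogen, and on the other the ring carbon that bears the methylene group linked to the fused bicyclic heterocycle. The chlorine sits on the ring carbon next to the one with the nitrogen. That nitrogen carries a formyl group and the allyl group, where C6 is the inner alkene carbon, joined by its double bond to the terminal C2.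

Which bonds change? One bond forms, C6-C1. C2-C6 turns into a single bond, and the open valence sits on C2 in the product.

Two questions are open. How close do C1 and C6 come at the transition state, and how long is C2-C6 there? The reactant has C2-C6 measuring 1.32 Å in the path's first minimum. The transition state has a C6-C1 length of 2.31 Å in the transition structure and C2-C6 at 1.34 Å at the saddle point. The product has C6-C1 measuring 1.53 Å at the path's end and C2-C6 at 1.48 Å at the end of the path.

Now for the height of the climb. For the energies, the zero is the minimum on the reactant side, with gas-phase electronic energy. The neural network potential OrbMol v2 produced both geometries and energies. The calculation yields a 2.7 kcal/mol barrier. And where does the step finish? For the step as a whole you have a reaction energy of -32.2 kcal/mol from one end of the path to the other. The path started from a single initial conformer. The potential was trained to match ωB97M-V/def2-TZVPD.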